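Here is the ring of atoms in which the bonds change, in the reaction as drawn: `C/[CH:9]=[N+:4](/C)[O-:7].CC[CH:6]=[C:2](C)C>>CC[C@@H:6]1[C@H:9](C)[N:4](C)[O:7][C:2]1(C)C`. As drawn, from left to right, this step is a 1,3-dipolar cycloaddition of a nitrone to an alkene.

What stands on the left? You have two molecules. In the nitrone, C9 is doubly bonded to N4, N4 bears a formal plus charge, and O7 on N4 bears a formal minus charge. In the alkene, the double bond joins C6 and C2.

And on the right? You have one neutral molecule with a ring of five atoms, running N4, O7, C2, C6, C9.

Which bonds are new? Two bonds form: C9-C6 joins the nitrone's carbon to one alkene carbon, and O7-C2 joins the nitrone's oxygen to the other.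

What becomes of the two double bonds? C9-N4 drops to a single bond, and C6-C2 drops to a single bond. The formal charges on N4 and O7 are gone from the product as drawn.

What do the reacting atoms carry? C9 bears a methyl group and a hydrogen, C6 an ethyl group and a hydrogen, C2 two methyl groups, and N4 a methyl group. In the product, C6 and C9 are drawn as stereocentres, each with a defined configuration.

A single level serves throughout, B3LYP-D3(BJ)/def2-SVP in the gas phase, for geometries and harmonic frequencies too; both reaction energies are differences between the separate, relaxed molecules of the two sides, product side less reactant side; in this class two molecules become one; 298.15 K, every species an ideal gas at 1 atm. The electronic reaction energy of this step, -27.6 kcal/mol, becomes -7.8 kcal/mol in free energy: the correction amounts to +19.8 kcal/mol. The entropy term alone comes to +16.8 kcal/mol: the product is one molecule where two moved and turned freely, and that motion is now vibration; zero-point energy and thermal enthalpy make up the other +3.0 kcal/mol of the correction. Over all 22,021 computed steps in which two molecules become one, whatever their class, none larger than 28 non-hydrogen atoms, the correction has a median of +18.1 kcal/mol, and four in five lie between +16.1 kcal/mol and +19.7 kcal/mol; where no class is known, add 18.1 kcal/mol to the electronic reaction energy and keep a margin of 2.0 kcal/mol. The margin is too narrow for some kinds of joining, though, whose correction is only about 15 kcal/mol. Set apart as this class, 493 counted steps show a median correction of +17.5 kcal/mol, with +16.6 kcal/mol to +18.5 kcal/mol for four in five; this step lies over that range. The class's rule gives a further step's reaction energy in free energy as its electronic reaction energy plus 17.5 kcal/mol, give or take 1.0 kcal/mol (how far that range reaches from its median); the margins told here describe the correction's spread, not the reaction energy's accuracy. On this step, by the count of molecules alone, -27.6 kcal/mol plus 18.1 kcal/mol gives -9.5 kcal/mol, 1.7 kcal/mol from the computed -7.8 kcal/mol: inside the count's margin of 2.0 kcal/mol. By the class's median, -27.6 kcal/mol plus 17.5 kcal/mol, the estimate for this step is -10.1 kcal/mol: a gap of 2.3 kcal/mol to the computed -7.8 kcal/mol, outside the class's margin of 1.0 kcal/mol; of the two the rule by the count of molecules lands nearer.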